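Of the two bonds that close this ring, which has come further at the saddle point? The step as drawn is `c1ccc([N-:9][N+:8]#[CH:4])cc1.CC[N:2]=[C:1]=[S:7]>>CC/[N:2]=[c:1]1\[n:9](-c2ccccc2)[n:8][cH:4][s:7]1`. As drawn, from left to right, this step is a 1,3-dipolar cycloaddition of a nitrile imine to an isothiocyanate. Partner A is `[CH:4]#[N+:8][N-:9]c1ccccc1`, which bears C4, N8 and N9, and partner B is `CC[N:2]=[C:1]=[S:7]`, which bears C1, N2 and S7.

The product is drawn with a five-membered ring. Two bonds have to form, C4-S7 and N9-C1. N9 carries the phenyl group, C4 carries a single hydrogen, and N2, with its ethyl group, stays outside the ring. S7 and N2 both stay bonded to C1. The two ends of partner A, C4 and N9, meet the neighbouring atoms S7 and C1 of partner B. Do both ends bond at one pace, or does one run ahead? And which partner supplies the electrons?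

The optimised saddle point has a single imaginary frequency of 267i cm-1 and C4-S7 at 2.14 Å and N9-C1 at 2.65 Å at the transition state. The product has a C4-S7 distance of 1.75 Å at the product end of the path and an N9-C1 distance of 1.41 Å. For the progress of each bond, the bond orders are of Wiberg's kind, in the IAO basis and the charges are IAO charges, at B3LYP-D3(BJ)/def2-SVP. C4-S7 has covered 46% of the way to its product bond order at the transition state, and N9-C1 has covered 11% of the way to its product bond order. At the transition state, C4-S7 is further along than N9-C1, and along the path N9-C1 lags behind C4-S7. How is the motion across the saddle point shared? Of the stretching of the two forming bonds in the imaginary mode, C4-S7 makes up 74%. And where does this point lie on the path? The transition state is early, and the path has a single stage.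

Now the electrons. Partner B has given up 0.29 e of charge at the transition state, and partner A has taken up 0.29 e of charge at the transition state. S7 carries a charge of -0.13 e on S7 at the reactant end of the path and a charge of 0.13 e on S7 at the transition state. On the orbital side, the gap from the HOMO of partner A to the LUMO of partner B at B3LYP-D3(BJ)/def2-SVP, 5.8 eV, is larger than the gap from the HOMO of partner B to the LUMO of partner A at B3LYP-D3(BJ)/def2-SVP, 5.0 eV.

Now the energy. Here the level is ωB97M-V/def2-TZVP//B3LYP-D3(BJ)/def2-SVP in the gas phase, energies are told in electronic energy and a barrier is measured from the separated molecules, save where something else is named. What does it cost to bend each partner into shape? The electronic distortion energy of partner B at B3LYP-D3(BJ)/def2-SVP in the gas phase, 3.2 kcal/mol, is smaller than that of partner A, 21.9 kcal/mol. The 21.9 kcal/mol of electronic energy to distort partner A, the 3.2 kcal/mol of electronic energy to distort partner B and the electronic interaction energy of -18.4 kcal/mol between them add up to the barrier of 6.7 kcal/mol in electronic energy above the separated molecules at B3LYP-D3(BJ)/def2-SVP in the gas phase. How high is the climb? The calculation gives a 9.4 kcal/mol barrier at ωB97M-V/def2-TZVP//B3LYP-D3(BJ)/def2-SVP in the gas phase, in electronic energy, above the separated molecules. The step closes with a -53.4 kcal/mol reaction energy at ωB97M-V/def2-TZVP//B3LYP-D3(BJ)/def2-SVP in the gas phase, in electronic energy, between the separate, relaxed molecules of the two sides.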